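Groups first, in `Fc1c(F)c(F)c([C@H:9]2[CH2:3][C:2](c3ccccc3)=[N:4]2)c(F)c1F>>Fc1c(F)c(F)c(/[CH:9]=[N:4]/[C:2](c2ccccc2)=[CH2:3])c(F)c1F`: C9 bears a pentafluorophenyl ring and one hydrogen, C2 bears a plain phenyl ring, C3 is a methylene with two hydrogens, and N4 bears no group at all. On the aryl ring at C9, every position other than the point of attachment carries fluorine, including both positions right next to it. The phenyl ring at C2 has no substituent. C9 is the one stereocentre of the reactant, drawn with a defined configuration. The reactant is a four-membered ring of three carbons and one nitrogen, with one carbon-nitrogen double bond in it. Going round it: C9 is joined to C3, C3 to C2, C2 to N4 by the double bond, and N4 back to C9. What happens: C3-C9 breaks and the ring opens. C3-C2 rises to a double bond, which leaves C3 as a terminal methylene. N4-C9 rises to a double bond, and C9 is no longer a stereocentre. C2-N4 drops to a single bond, and that bond now sits between two double bonds in an open chain. 32 reactions that we have computed ourselves make up a card (a summary in numbers, counted over reactions of one class) of this reaction's class: each is, as drawn, a four-electron ring opening of a 1-azetine; without exception they start from a 1-azetine with a methoxy, phenyl or trifluoromethyl group at position 2 and an aryl or hetaryl group at position 4; the card takes, of each reaction, the path that forms the new carbon-nitrogen double bond in the (E) form. At ωB97M-V/def2-TZVP//B3LYP-D3(BJ)/def2-SVP in the gas phase, all energies are electronic; a barrier counts from the minimum at the reactant end of the path. 31.5 kcal/mol is the card's median barrier, and 30.4 kcal/mol to 34.4 kcal/mol holds eight of ten of its barriers. For a member left out, the estimate by the others' median lies 1.6 kcal/mol from its calculated barrier on the mean; it comes within two kcal/mol for 69% of the members. Made without this reaction, the estimate is 31.4 kcal/mol. This reaction's own calculation finds a barrier of 34.2 kcal/mol. That lies inside the span of the card's middle eight tenths. The estimate is 2.8 kcal/mol too low; this miss is larger than the card's mean error, 1.6 kcal/mol. At the saddle point, in eight of ten of the card's reactions C3-C9 measures between 2.09 Å and 2.16 Å; the card's estimate is 2.10 Å, the calculated length 2.12 Å.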